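`CC(=O)[N-:7]/[N+:4](C)=[N:1]/C.COC(=O)[CH:6]=[CH2:3]`

The forecaster pictured a chain of three nitrogens with its nucleophilic end at the acetyl-bearing N7. It reasoned that the ester group on C6 would leave C3 as the electron-poor end of the alkene. The forecaster expected the electronic match between N7 and C3 to be the strongest. N1 was thought to be the less nucleophilic end of the chain. So the forecaster expected a shorter N7-C3 and a noticeably longer N1-C6 at the transition state. It reasoned that the acetyl group would temper the nucleophilicity of N7 and raise the barrier. It expected the dipole to stay reactive all the same. From there it guessed a figure for the barrier. The forecaster expected two new sigma bonds and a saturated ring to make the step strongly exergonic. That should push the transition state toward the reactant side, and the forecaster concluded that it would be early.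

What has to be known to test all that? The structures come before any number.

As drawn, from left to right, this step is a 1,3-dipolar cycloaddition of an azimine to an alkene.

Partner A is `C/[N:1]=[N+:4](\C)[N-:7]C(C)=O`, which bears N1, N4 and N7, and partner B is `[CH2:3]=[CH:6]C(=O)OC`, which bears C3 and C6. The drawn product holds a five-membered ring. N1-C6 and N7-C3 are the two bonds that must form.

Is there one saddle point between the two ends of the path? The calculation locates a transition state of exo shape, with the ester carbonyl s-trans to the reacting alkene, and with a single imaginary frequency of 343i cm-1. The path has a single stage.

Next comes geometry, and a distance at the saddle point needs a finished bond to be read against. The ring closes with an N7-C3 distance of 1.47 Å at the product end of the path, and the transition state has an N7-C3 distance of 2.02 Å at the transition state. The forecast of 2.10 Å for N7-C3 was 0.08 Å too long, which counts as a hit. The other new bond needs the same two numbers. It comes out with an N1-C6 distance of 1.48 Å at the product end of the path and an N1-C6 distance of 2.19 Å at the transition state. The forecast of 2.40 Å for N1-C6 was 0.21 Å too long.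

A distance still leaves a question open: how much of each bond is actually there?

By bond order is meant the Wiberg bond order in the IAO basis, by charge the IAO charge, at B3LYP-D3(BJ)/def2-SVP. The forming bonds are N7-C3 with a bond order of 0.45 at the transition state and N1-C6 with a bond order of 0.34. The bonds already present in the partners are N1-N4 with a bond order of 1.37 and C6-C3 with a bond order of 1.43. Those values mean little until they are set against the whole change. N7-C3 has made 45% of its change in bond order, and N1-C6 has made 35% of its change in bond order. The two forming bonds have made 40% of their change in bond order on average. The calculation adds a synchronicity of 0.87 at the transition state. Where on the path does that put the saddle point? The blind forecast that the transition state would be early does not hold: this is a central transition state.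

What remains is the cost, and a cost means nothing until its terms are fixed. What follows is free energy (low modes after Grimme, 1 M) at ωB97M-V/def2-TZVP on geometries from B3LYP-D3(BJ)/def2-SVP in the gas phase wherever nothing else is named, with each barrier counted from the complex of the two partners. What does it take to bring each partner into shape? On distortion, the electronic distortion energy of partner B at B3LYP-D3(BJ)/def2-SVP in the gas phase, 9.2 kcal/mol, is smaller than that of partner A, 12.6 kcal/mol. Against that stands an electronic interaction energy of -22.5 kcal/mol between the two distorted partners at the transition state at B3LYP-D3(BJ)/def2-SVP in the gas phase.

Which pair of frontier orbitals faces the other across the narrower gap? The gap from the HOMO of partner A to the LUMO of partner B at B3LYP-D3(BJ)/def2-SVP, 4.7 eV, is smaller than the gap from the HOMO of partner B to the LUMO of partner A at B3LYP-D3(BJ)/def2-SVP, 5.8 eV.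

How much does the whole step release? The step comes with a -23.5 kcal/mol reaction energy in free energy (low modes after Grimme, 1 M) between the minima at the two ends of the path at ωB97M-V/def2-TZVP//B3LYP-D3(BJ)/def2-SVP in the gas phase.

One question is left: how high is the saddle point itself? The calculation gives a barrier of 16.8 kcal/mol in free energy (low modes after Grimme, 1 M) above the complex of the two partners at ωB97M-V/def2-TZVP//B3LYP-D3(BJ)/def2-SVP in the gas phase. The blind forecast of 16.0 kcal/mol for the barrier in free energy (low modes after Grimme, 1 M) above the complex of the two partners at ωB97M-V/def2-TZVP//B3LYP-D3(BJ)/def2-SVP in the gas phase was 0.8 kcal/mol too low, which counts as a hit.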